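I begin with the drawing: `O(CC#Cc1c[c:8]([nH:2]c2c1cccc2[N+](=O)[O-])=[O:1])c1ccccc1.[OH2:9]>>c1(OCC#Cc2c[c:8]([OH:1])[n:2]c3c2cccc3[N+](=O)[O-])ccccc1.[OH2:9]`. C8 carries O1 as a carbonyl oxygen. N2 sits next to C8 and bears H2. N2 is also bonded to a ring-fusion carbon, and the ring carbon beside that one bears the nitro group. The alkyne chain with its phenyl ether sits on the same ring, two bonds from C8. The water brings O9 and H9.

What has to change? O1-H9 forms. H2-O9 forms. N2-H2 breaks. H9-O9 breaks. O1-C8 becomes single. The step is a proton shift from a nitrogen to the oxygen of the carbonyl group beside it, with water carrying the proton.

What should I expect from the structures? The forecaster saw the drawings, the changing bonds, the method and what was asked, but no number. The forecaster reasoned that the water would bridge N2 and O1 in a cyclic array. It reasoned that one concerted event would hand H9 to O1 and H2 to the water. It thought that no charged intermediate should survive in the gas phase. For the height, the forecaster assumed an electronic barrier like those of bridged proton relays in amides and pyridones. Loss of stretching zero-point energy at the saddle point should lower that barrier. The entropy change should be small.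

For the geometry, the forecaster reasoned that the tight ring would compress the transfers and place H9 near the middle between O9 and O1. It expected the nitro group to make the proton on N2 more acidic. It expected that proton to run ahead, with O9 taking on hydronium-like character. O9 should then keep H9 somewhat closer than O1 does.

Now I fix the pictures one by one. In the reactant I have N2-H2 measuring 1.02 Å at the start of the path and H9-O9 at 0.97 Å at the path's start. The saddle point shows lengths of 1.26 Å for O1-H9 and 1.19 Å for H2-O9 and 1.32 Å for N2-H2 and 1.17 Å for H9-O9. H2-O9 at the saddle point, 1.19 Å, is shorter than O1-H9, 1.26 Å. On O1-H9: the blind guess of 1.27 Å for O1-H9 at the transition state came out 0.01 Å too long. The guess of 1.17 Å for H9-O9 came out right to the printed digit. In the product I find O1-H9 of length 0.99 Å at the path's product end and H2-O9 at 0.97 Å in the path's last minimum.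

Lengths alone do not finish the job. I want bond orders too. Bond orders are of Wiberg's kind, by GFN2-xTB. Around H9 I read an O1-H9 bond order of 0.35 at the transition state and an H9-O9 bond order of 0.49. Around H2 I read an H2-O9 bond order of 0.49 and an N2-H2 bond order of 0.37. The carbonyl carbon and its oxygen show an O1-C8 bond order of 1.39.

How high does the barrier lie? For that I need the energies. Gas-phase free energy (298 K and 1 atm, low modes treated after Grimme) is meant, measured from the two partners' complex. Both energies and geometries were produced by OrbMol v2 (a neural network potential). The potential was built to copy ωB97M-V/def2-TZVPD. Each electronic energy holds a correction from a small network taught on similar steps at the potential's target DFT level. The calculation yields a barrier that comes to 15.0 kcal/mol. The blind guess of 14.0 kcal/mol for the barrier lay 1.0 kcal/mol too low. What is the balance of the step? The computation returns a 3.1 kcal/mol reaction energy from start to end of the path, where the products lie together as one complex. The barrier is counted from one conformer and arrangement of the partners, and a lower one is not ruled out. The drawing leaves out a hydrogen bond from H2 to a nitro oxygen (four bonds from N2), present at all three points. Thermal terms stem from the uncorrected potential.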